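Look at the groups first, and read them off this drawing: `FC(F)(F)c1ccc([N:5]=[N+:8]=[N-:9])cc1.C/[CH:1]=[CH:2]\OC(F)(F)F>>C[C@@H:1]1[N:9]=[N:8][N:5](c2ccc(C(F)(F)F)cc2)[C@@H:2]1OC(F)(F)F`. What sits on the reacting atoms? N5 carries an aryl ring, and that ring bears a trifluoromethyl group para to the azide. N9, the far end of the azide, carries no substituent. On the alkene, C1 carries a methyl group and C2 a trifluoromethoxy group, and the two stand cis across the double bond. Which bonds must form? Two new bonds form, N5-C2 and N9-C1. The product contains a ring of five atoms.

The step drawn here, read from left to right, is a 1,3-dipolar cycloaddition of an azide to an alkene.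

What should you expect from the structures alone? The forecaster reasoned that the para trifluoromethyl group would lower the acceptor orbital of the azide. It reasoned that this would help the barrier somewhat. The forecaster judged that the trifluoromethoxy group would be only a weak donor. It argued that substituents at both alkene carbons would work against the approach. And the energy of the whole step? The forecaster expected the conversion of pi bonds into sigma bonds to make the step clearly downhill. It thought that the new ring and the substituents would trim that gain.

Now fix the ground rules for the numbers: unless the sentence names something else, read every energy as electronic energy at ωB97M-V/def2-TZVP on geometries from B3LYP-D3(BJ)/def2-SVP in the gas phase and every barrier as measured from the separated molecules. So how high is the saddle point? The calculation gives a 21.1 kcal/mol barrier above the separated molecules, in electronic energy at ωB97M-V/def2-TZVP//B3LYP-D3(BJ)/def2-SVP in the gas phase. The blind forecast of 20.0 kcal/mol for the barrier in electronic energy above the separated molecules at ωB97M-V/def2-TZVP//B3LYP-D3(BJ)/def2-SVP in the gas phase was 1.1 kcal/mol too low, which counts as a hit.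

You now move through the kinds of energy. With the zero-point term you reach a 21.9 kcal/mol barrier above the separated molecules, in electronic energy with zero-point energy at ωB97M-V/def2-TZVP//B3LYP-D3(BJ)/def2-SVP in the gas phase. The enthalpy of activation is the heat content of the saddle point minus that of the separated molecules, with zero-point and thermal motion counted in. For this step you read a 21.5 kcal/mol barrier above the separated molecules, in enthalpy at ωB97M-V/def2-TZVP//B3LYP-D3(BJ)/def2-SVP in the gas phase. What about free energy? Here you find a 34.5 kcal/mol barrier above the separated molecules, in free energy (harmonic, 1 atm) at ωB97M-V/def2-TZVP//B3LYP-D3(BJ)/def2-SVP in the gas phase. Put as a shift, going from electronic energy to free energy (harmonic, 1 atm) at B3LYP-D3(BJ)/def2-SVP in the gas phase raises the barrier, counted from the separated molecules, by 13.4 kcal/mol. Next, treat the low modes another way, and the figure becomes a 36.3 kcal/mol barrier above the separated molecules, in free energy (low modes after Grimme, 1 atm) at ωB97M-V/def2-TZVP//B3LYP-D3(BJ)/def2-SVP in the gas phase. Then change the standard state. The harmonic treatment now yields a 32.6 kcal/mol barrier above the separated molecules, in free energy (harmonic, 1 M) at ωB97M-V/def2-TZVP//B3LYP-D3(BJ)/def2-SVP in the gas phase. The low-mode treatment yields a 34.4 kcal/mol barrier above the separated molecules, in free energy (low modes after Grimme, 1 M) at ωB97M-V/def2-TZVP//B3LYP-D3(BJ)/def2-SVP in the gas phase.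

Where does the step lead? The path ends with a reaction energy that comes to -28.0 kcal/mol between the minima at the two ends of the path, in electronic energy at ωB97M-V/def2-TZVP//B3LYP-D3(BJ)/def2-SVP in the gas phase. The geometry method has a reaction energy that comes to -22.8 kcal/mol between the minima at the two ends of the path, in electronic energy at B3LYP-D3(BJ)/def2-SVP in the gas phase. The fully separated sides have a reaction energy that comes to -33.5 kcal/mol between the separate, relaxed molecules of the two sides, in electronic energy at ωB97M-V/def2-TZVP//B3LYP-D3(BJ)/def2-SVP in the gas phase. The blind forecast of -24.0 kcal/mol for the reaction energy in electronic energy between the separate, relaxed molecules of the two sides at ωB97M-V/def2-TZVP//B3LYP-D3(BJ)/def2-SVP in the gas phase was 9.5 kcal/mol too high.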